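Four bonds are in play in `C[C@@H:2]1[CH:4]=[C:7](C2CC2)[O:6]1>>C/[CH:2]=[CH:4]/[C:7](C1CC1)=[O:6]`: O6-C2, O6-C7, C4-C2 and C7-C4. O6-C2 breaks, O6-C7 rises to a double bond, C4-C2 rises to a double bond and C7-C4 drops to a single bond. No two atoms that were apart become bonded. The starting material is a four-membered ring of O6, C2, C4 and C7, with a methyl group on C2 and a cyclopropyl group on C7. The product is an open chain: a ketone with O6 on C7, the cyclopropyl group still on C7, and the methyl group still on C2. The three-membered ring of the cyclopropyl group stays as drawn on both sides.

The step drawn here, read from left to right, is a four-electron ring opening of a 2H-oxete.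

The saddle point between these two structures and the minima on both sides were optimised at B3LYP-D3(BJ)/def2-SVP, and every other level named here is a single point on those geometries. How high is the barrier to opening this ring, and what reaction energy goes with it? How far do those two numbers differ from level to level?

The level is B3LYP-D3(BJ)/def2-SVP in the gas phase and the energies are given in electronic energy, unless something else is named; a barrier is counted from the reactant at its lowest located minimum. Starting with the level of the geometry, the calculation finds a barrier in electronic energy above the reactant at its lowest located minimum at B3LYP-D3(BJ)/def2-SVP in the gas phase that comes to 24.2 kcal/mol. For the step from ring to open ketone it has a reaction energy in electronic energy between the separate, relaxed molecules of the two sides at B3LYP-D3(BJ)/def2-SVP in the gas phase that comes to -29.4 kcal/mol.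

Beside these two numbers, the ring opening meets a barrier in electronic energy above the reactant at its lowest located minimum at B3LYP/6-31G(d)//B3LYP-D3(BJ)/def2-SVP in the gas phase that comes to 24.1 kcal/mol. In electronic energy in the gas phase, the change from B3LYP-D3(BJ)/def2-SVP to B3LYP/6-31G(d)//B3LYP-D3(BJ)/def2-SVP moves the barrier, counted from the reactant at its lowest located minimum, by 0.1 kcal/mol, which counts as about the same. The step as drawn carries a reaction energy in electronic energy between the separate, relaxed molecules of the two sides at B3LYP/6-31G(d)//B3LYP-D3(BJ)/def2-SVP in the gas phase that comes to -29.3 kcal/mol.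

The same saddle point gives a barrier in electronic energy above the reactant at its lowest located minimum at M06-2X/6-311+G(d,p)//B3LYP-D3(BJ)/def2-SVP in the gas phase that comes to 28.6 kcal/mol. In electronic energy in the gas phase, the change from B3LYP-D3(BJ)/def2-SVP to M06-2X/6-311+G(d,p)//B3LYP-D3(BJ)/def2-SVP raises the barrier, counted from the reactant at its lowest located minimum, by 4.4 kcal/mol. The ring and the ketone give a reaction energy in electronic energy between the separate, relaxed molecules of the two sides at M06-2X/6-311+G(d,p)//B3LYP-D3(BJ)/def2-SVP in the gas phase that comes to -26.4 kcal/mol.

Next, the ring opening has a barrier in electronic energy above the reactant at its lowest located minimum at PBE0-D3(BJ)/def2-SVP//B3LYP-D3(BJ)/def2-SVP in the gas phase that comes to 27.6 kcal/mol. In electronic energy in the gas phase, the change from B3LYP-D3(BJ)/def2-SVP to PBE0-D3(BJ)/def2-SVP//B3LYP-D3(BJ)/def2-SVP raises the barrier, counted from the reactant at its lowest located minimum, by 3.4 kcal/mol. The step as drawn comes with a reaction energy in electronic energy between the separate, relaxed molecules of the two sides at PBE0-D3(BJ)/def2-SVP//B3LYP-D3(BJ)/def2-SVP in the gas phase that comes to -24.9 kcal/mol. Then the ring opening has a barrier in electronic energy above the reactant at its lowest located minimum at PBE0-D3(BJ)/def2-TZVP//B3LYP-D3(BJ)/def2-SVP in the gas phase that comes to 25.6 kcal/mol. The step as drawn now comes with a reaction energy in electronic energy between the separate, relaxed molecules of the two sides at PBE0-D3(BJ)/def2-TZVP//B3LYP-D3(BJ)/def2-SVP in the gas phase that comes to -24.9 kcal/mol. In electronic energy in the gas phase, the change from B3LYP-D3(BJ)/def2-SVP to PBE0-D3(BJ)/def2-TZVP//B3LYP-D3(BJ)/def2-SVP raises the barrier, counted from the reactant at its lowest located minimum, by 1.4 kcal/mol.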